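`[CH2:5]=[S+:8][O-:2].C[C:6](C)=[CH:9]C=O`

One group changes between these two reactions: the formyl group on C9 of `CC(C)=CC=O` is replaced by the 4-pyridyl group in `CC(C)=Cc1ccncc1`. The partner stays the same, and the formyl member is drawn as `[CH2:5]=[S+:8][O-:2].C[C:6](C)=[CH:9]C=O>>C[C:6]1(C)[CH2:5][S:8][O:2][C@@H:9]1C=O`. Reading that scheme, the methylene carbon C5 of `[CH2:5]=[S+:8][O-:2]` makes a new bond to C6, the oxygen O2 makes a new bond to C9, and a five-membered ring closes. The swap sits right on a reacting carbon: C9 takes one of the two new bonds and also carries the changed group. C6, at the other end of the old double bond, keeps its two methyl groups in both reactions.

What does that swap do to the barrier? How does the bond at C9 respond, and what about the bond at C6, one atom away from the change?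

Unless something else is named, an energy here is an electronic energy at ωB97M-V/def2-TZVP on geometries from B3LYP-D3(BJ)/def2-SVP in the gas phase, and a barrier is counted from the separated molecules. For the pair, from the formyl member to the 4-pyridyl member the barrier in electronic energy above the separated molecules at ωB97M-V/def2-TZVP//B3LYP-D3(BJ)/def2-SVP in the gas phase goes up by 2.0 kcal/mol, from 21.2 kcal/mol to 23.2 kcal/mol. The method behind the geometries gives a pair of its own: the barrier in electronic energy above the separated molecules at B3LYP-D3(BJ)/def2-SVP in the gas phase for the 4-pyridyl member, 11.2 kcal/mol, is higher than that for the formyl member, 9.6 kcal/mol.

Now I look at each transition state, one bond at a time. Bond orders are Wiberg bond orders in the IAO basis, at B3LYP-D3(BJ)/def2-SVP. The changed group sits on C9. The bond to look at next is O2-C9. In the optimised structures, O2-C9 at the transition state of the formyl member, 2.43 Å, is longer than that bond at the transition state of the 4-pyridyl member, 2.37 Å. Turning from distance to progress, the share of its change in bond order that O2-C9 has made at the transition state of the formyl member, 26%, and that at the transition state of the 4-pyridyl member, 25%, are about the same.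

Then comes the other new bond, C5-C6, at the end of the old double bond that keeps its methyl groups. Here C5-C6 at the transition state of the 4-pyridyl member, 2.13 Å, is longer than that bond at the transition state of the formyl member, 2.01 Å. For its progress, the share of its change in bond order that C5-C6 has made at the transition state of the 4-pyridyl member, 43%, is smaller than that at the transition state of the formyl member, 51%.

Which new bond has come further inside each structure? C5-C6 is further along than O2-C9 at the transition state of the formyl member, and at the transition state of the 4-pyridyl member, C5-C6 is further along than O2-C9. On where each saddle point sits along the path, the transition state is early in both members.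

Where do the two reactions finish once the ring is closed? The reaction energy in electronic energy between the separate, relaxed molecules of the two sides at ωB97M-V/def2-TZVP//B3LYP-D3(BJ)/def2-SVP in the gas phase for the 4-pyridyl member, -35.6 kcal/mol, is lower than that for the formyl member, -31.2 kcal/mol.

And the C5-C6 distance at the transition state, set beside the barrier?

In this pair the lower barrier in electronic energy above the separated molecules at ωB97M-V/def2-TZVP//B3LYP-D3(BJ)/def2-SVP in the gas phase goes with the shorter C5-C6 distance at the transition state.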